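`C[C:2]#[N+:9][N-:6]c1ccccc1.C[CH:3]=[CH2:8]`

Five atoms make up the ring in which the bonds change: C2, N9, N6, C8 and C3, as drawn in `C[C:2]#[N+:9][N-:6]c1ccccc1.C[CH:3]=[CH2:8]>>C[C:2]1=[N:9][N:6](c2ccccc2)[CH2:8][C@H:3]1C`. C2-C3 and N6-C8 are the new bonds, C2-N9 drops from a triple to a double bond, and C3-C8 drops to a single bond. On the left, N9 carries a positive formal charge and N6 a negative one; on the right, the five atoms stand in a neutral ring with the phenyl group on N6.

The step drawn here, read from left to right, is a 1,3-dipolar cycloaddition of a nitrile imine to an alkene.

How high is the barrier of this one saddle point? And how far does that number move with the kind of energy, with the level of theory and with the medium?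

The height needs a convention before it can be stated. Energies are given in electronic energy at ωB97M-V/def2-TZVP//B3LYP-D3(BJ)/def2-SVP in the gas phase, unless something else is named, and a barrier is counted from the separated molecules. On that footing, the calculation finds a barrier of 6.8 kcal/mol at ωB97M-V/def2-TZVP//B3LYP-D3(BJ)/def2-SVP in the gas phase, in electronic energy, above the separated molecules.

What does the barrier become as the bare electronic energy gives way to the other kinds? Next comes a barrier of 7.8 kcal/mol at ωB97M-V/def2-TZVP//B3LYP-D3(BJ)/def2-SVP in the gas phase, in electronic energy with zero-point energy, above the separated molecules. Then stands a barrier of 7.2 kcal/mol at ωB97M-V/def2-TZVP//B3LYP-D3(BJ)/def2-SVP in the gas phase, in enthalpy, above the separated molecules. The step to free energy brings a barrier of 20.2 kcal/mol at ωB97M-V/def2-TZVP//B3LYP-D3(BJ)/def2-SVP in the gas phase, in free energy (harmonic, 1 atm), above the separated molecules. The barrier, counted from the separated molecules, rises by 13.4 kcal/mol when free energy (harmonic, 1 atm) takes the place of electronic energy at B3LYP-D3(BJ)/def2-SVP in the gas phase.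

The treatment of low modes after Grimme gives each vibration an entropy between that of a harmonic oscillator and that of a free rotor, closer to the rotor the softer the vibration, while zero-point energy and enthalpy stay harmonic. That treatment yields a barrier of 20.6 kcal/mol at ωB97M-V/def2-TZVP//B3LYP-D3(BJ)/def2-SVP in the gas phase, in free energy (low modes after Grimme, 1 atm), above the separated molecules.

The standard state is the remaining choice, and it brings a barrier of 18.3 kcal/mol at ωB97M-V/def2-TZVP//B3LYP-D3(BJ)/def2-SVP in the gas phase, in free energy (harmonic, 1 M), above the separated molecules. Beside it stands a barrier of 18.7 kcal/mol at ωB97M-V/def2-TZVP//B3LYP-D3(BJ)/def2-SVP in the gas phase, in free energy (low modes after Grimme, 1 M), above the separated molecules.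

What happens when the geometries stay fixed and the method of the energy changes? On the geometries optimised at B3LYP-D3(BJ)/def2-SVP, the saddle point's and those of the minima on both sides, the barrier in electronic energy above the separated molecules in the gas phase comes to 3.4 kcal/mol at B3LYP-D3(BJ)/def2-SVP, 9.3 kcal/mol at B3LYP/6-31G(d), 8.7 kcal/mol at M06-2X/def2-TZVP, 8.2 kcal/mol at ωB97X-D/def2-TZVP and 6.8 kcal/mol at ωB97M-V/def2-TZVP. Set against the level of the geometries, in electronic energy in the gas phase, the change from B3LYP-D3(BJ)/def2-SVP to B3LYP/6-31G(d)//B3LYP-D3(BJ)/def2-SVP raises the barrier, counted from the separated molecules, by 5.9 kcal/mol. Likewise, in electronic energy in the gas phase, the change from B3LYP-D3(BJ)/def2-SVP to M06-2X/def2-TZVP//B3LYP-D3(BJ)/def2-SVP raises the barrier, counted from the separated molecules, by 5.3 kcal/mol. In the same comparison, in electronic energy in the gas phase, the change from B3LYP-D3(BJ)/def2-SVP to ωB97X-D/def2-TZVP//B3LYP-D3(BJ)/def2-SVP raises the barrier, counted from the separated molecules, by 4.8 kcal/mol.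

And what does a continuum medium do to the barrier? Acetonitrile comes up in two models. At B3LYP-D3(BJ)/def2-SVP, in electronic energy, a conductor-like polarizable continuum model of acetonitrile in place of the gas phase raises the barrier, counted from the separated molecules, by 1.6 kcal/mol. At B3LYP-D3(BJ)/def2-SVP, in electronic energy, the SMD (solvation model based on density) continuum model of acetonitrile in place of the gas phase raises the barrier, counted from the separated molecules, by 1.4 kcal/mol. Toluene also comes up in two models. At B3LYP-D3(BJ)/def2-SVP, in electronic energy, a conductor-like polarizable continuum model of toluene in place of the gas phase moves the barrier, counted from the separated molecules, by 0.9 kcal/mol, which counts as about the same. At B3LYP-D3(BJ)/def2-SVP, in electronic energy, the SMD (solvation model based on density) continuum model of toluene in place of the gas phase moves the barrier, counted from the separated molecules, by 1.0 kcal/mol, which counts as about the same.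

Where does the step lead?

The path has a -59.0 kcal/mol reaction energy at B3LYP-D3(BJ)/def2-SVP in the gas phase, in electronic energy, between the minima at the two ends of the path.

The calculation reaches a -64.6 kcal/mol reaction energy at ωB97M-V/def2-TZVP//B3LYP-D3(BJ)/def2-SVP in the gas phase, in electronic energy, between the minima at the two ends of the path.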